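In the diene `CO[C:3]1=[CH:8]C[CH:6]=[CH:7]1` a methoxy group sits on C3, a carbon of the five-membered ring that is bonded to the terminus C8; the other terminus, C6, bears only hydrogen and is joined to C7. In `[CH2:9]=[CH:5]C#N` the cyano group stands on C5, and C9 is a plain methylene end. As drawn, C8-C9 forms and C6-C5 forms, and the product `COC1=C[C@@H]2C[C@H]1C[C@H]2C#N` is bicyclic. The reacting atoms make a ring of six atoms at the transition state, and the arrangement treated is the exo one.

The forecaster reasoned that the methoxy group would push electron density into the diene, while the cyano group should give the alkene a low-lying empty orbital. Such a pairing was expected to bring the barrier below that of an unsubstituted diene with a plain alkene. The forecaster argued that uneven formation of the two new bonds would trim it further. For the reaction energy the forecaster thought that exchanging two pi bonds for two sigma bonds should release much energy. It reasoned that the lost conjugation of the methoxy group with the diene would cost something.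

To quote any energy a convention is needed: the level is ωB97M-V/def2-TZVP//B3LYP-D3(BJ)/def2-SVP in the gas phase and the energies are given in electronic energy, unless something else is named; a barrier is counted from the separated molecules. For this saddle point the calculation gives a 13.9 kcal/mol barrier in electronic energy above the separated molecules at ωB97M-V/def2-TZVP//B3LYP-D3(BJ)/def2-SVP in the gas phase. On the height of the climb, the blind forecast of 15.0 kcal/mol for the barrier in electronic energy above the separated molecules at ωB97M-V/def2-TZVP//B3LYP-D3(BJ)/def2-SVP in the gas phase was 1.1 kcal/mol too high, which counts as a hit. The blind forecast of -31.0 kcal/mol for the reaction energy in electronic energy between the separate, relaxed molecules of the two sides at ωB97M-V/def2-TZVP//B3LYP-D3(BJ)/def2-SVP in the gas phase was 2.4 kcal/mol too high.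

The same saddle point carries other numbers once the kind of energy is changed. Zero-point energy is the vibrational energy that a molecule keeps even in its lowest vibrational state. With it included, the result is a 15.9 kcal/mol barrier in electronic energy with zero-point energy above the separated molecules at ωB97M-V/def2-TZVP//B3LYP-D3(BJ)/def2-SVP in the gas phase. The thermal terms then lead to a 15.1 kcal/mol barrier in enthalpy above the separated molecules at ωB97M-V/def2-TZVP//B3LYP-D3(BJ)/def2-SVP in the gas phase. The next kind is a 28.5 kcal/mol barrier in free energy (harmonic, 1 atm) above the separated molecules at ωB97M-V/def2-TZVP//B3LYP-D3(BJ)/def2-SVP in the gas phase. With the low modes treated differently one obtains a 28.9 kcal/mol barrier in free energy (low modes after Grimme, 1 atm) above the separated molecules at ωB97M-V/def2-TZVP//B3LYP-D3(BJ)/def2-SVP in the gas phase. A change of standard state yields a 26.6 kcal/mol barrier in free energy (harmonic, 1 M) above the separated molecules at ωB97M-V/def2-TZVP//B3LYP-D3(BJ)/def2-SVP in the gas phase.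

Turning to the level of theory, with the saddle point and the minima on both sides kept as optimised at B3LYP-D3(BJ)/def2-SVP, the barrier in electronic energy above the separated molecules in the gas phase comes to 7.9 kcal/mol at B3LYP-D3(BJ)/def2-SVP, 7.2 kcal/mol at B3LYP-D3(BJ)/6-31G(d), 11.6 kcal/mol at M06-2X/6-311+G(d,p), 14.8 kcal/mol at ωB97X-D/def2-TZVP and 13.9 kcal/mol at ωB97M-V/def2-TZVP. For one of these levels, set against B3LYP-D3(BJ)/def2-SVP, ωB97X-D/def2-TZVP//B3LYP-D3(BJ)/def2-SVP raises the barrier, counted from the separated molecules, by 6.9 kcal/mol, both in electronic energy in the gas phase. As to the medium, going from the gas phase to the SMD (solvation model based on density) continuum model of acetonitrile at B3LYP-D3(BJ)/def2-SVP, in electronic energy, moves the barrier, counted from the separated molecules, by 0.9 kcal/mol, which counts as about the same. Going from the gas phase to the SMD (solvation model based on density) continuum model of toluene at B3LYP-D3(BJ)/def2-SVP, in electronic energy, moves the barrier, counted from the separated molecules, by 0.1 kcal/mol, which counts as about the same.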